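`Fc1cccc([C:2]2=[CH:9][CH:8]=[CH:1][CH2:3][S:7]2)c1`

Notes to self, drawing before anything else. The sulfur S7 sits in the ring between C2 and C3. C2 carries a phenyl ring with a fluorine meta to the point of attachment, and C3 is a methylene carbon with two hydrogens.

Labelled, the step is `Fc1cccc([C:2]2=[CH:9][CH:8]=[CH:1][CH2:3][S:7]2)c1>>Fc1cccc([C:2](/[CH:9]=[CH:8]\[CH:1]=[CH2:3])=[S:7])c1`.

As drawn, from left to right, this step is a six-electron ring opening of a 2H-thiopyran, in which the bond from sulfur to the saturated ring carbon breaks, to an open-chain thiocarbonyl compound with a cis middle double bond.

The left-hand molecule is a single six-membered ring of five carbons and one sulfur, with drawn double bonds at C9-C2 and C1-C8. The right-hand molecule is a single open chain: it starts at the thiocarbonyl carbon C2, which bears the fluorinated phenyl ring and the terminal sulfur, and runs through C9, C8 and C1 out to a methylene end at C3. No atom carries a formal charge on either side.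

S7-C3 is the one bond that is gone, and the product has no bond between two atoms that were unbonded in the reactant. All the other changes are double bonds moving along the same atoms. S7-C2 rises to a double bond, C3-C1 rises to a double bond, and C8-C9 rises to a double bond. C1-C8 drops to a single bond, and C9-C2 drops to a single bond. The new double bond at C8-C9 is drawn cis, with C2 and C1 on the same side of it.

The geometries, the harmonic frequencies and the energies all come from one level, B3LYP-D3(BJ)/def2-SVP in the gas phase; a reaction energy here is the product side's energy less the reactant side's, taken between the reactant and the product, each at its lowest located minimum; in this class one molecule becomes another; free energies are for ideal gases at 298.15 K, each species at 1 atm. The electronic reaction energy of this step, 15.8 kcal/mol, becomes 13.3 kcal/mol in free energy: the correction amounts to -2.5 kcal/mol. The correction splits into -0.3 kcal/mol from zero-point energy and thermal enthalpy and -2.2 kcal/mol from the entropy term. Class aside, over 14,077 computed steps in which one molecule becomes another, none larger than 26 non-hydrogen atoms, the median of the corrections is 0.0 kcal/mol and four in five fall between -1.7 kcal/mol and +2.8 kcal/mol; for a step whose class is not counted, that gives: the electronic reaction energy as it stands, margin 2.8 kcal/mol. Within the class, over 290 counted steps, the correction has its median at -2.8 kcal/mol; -3.5 kcal/mol to -2.0 kcal/mol holds four of five; this step lies inside that range. The reaction energy in free energy of a further step of this class is estimated by its electronic reaction energy less 2.8 kcal/mol, the margin being 0.8 kcal/mol, as far as that range reaches from the median; a margin here is on the correction alone, not on the reaction energy's own accuracy. This step by the coarser rule: 15.8 kcal/mol unchanged, against 13.3 kcal/mol from the calculation, a gap of 2.5 kcal/mol, inside that rule's margin of 2.8 kcal/mol. Worked with the class's median, 15.8 kcal/mol less 2.8 kcal/mol comes to 13.0 kcal/mol, 0.3 kcal/mol from the computed 13.3 kcal/mol, inside the class's margin of 0.8 kcal/mol; of the two the class's rule lands nearer.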